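`O=[CH:8][N:7](O)N[CH:3]=[O:2]`

Which bonds have to be made and broken, at N7-C3, C8-O2, N7-C8 and C3-O2, to reach the product of `O=[CH:8][N:7](O)N[CH:3]=[O:2]>>O=[CH:8][O:2][C@@H:3]1N[N:7]1O`? In this step, as in every member of its class, a carbon-nitrogen bond forms, a carbon-oxygen bond forms, a carbon-nitrogen bond breaks and a carbon-oxygen double bond becomes a single bond; the members are steps that start from one molecule, all from two public data sets and recomputed here. In the steps of one class the same bonds change and the same ones share an atom; the members have at most 9 non-hydrogen atoms.

The reactant is a hydrazine with a formyl group on each nitrogen. N7 carries the formyl carbon C8 and a hydroxyl group, and it is bonded to the second nitrogen. That second nitrogen carries one hydrogen and the other formyl group, whose carbon C3 bears one hydrogen and the doubly bonded oxygen O2. C8 bears one hydrogen and a doubly bonded oxygen of its own. The new bond N7-C3 forms between the hydroxyl-bearing nitrogen and the carbon of the other formyl group. The new bond C8-O2 forms, and the bond N7-C8 breaks. C3-O2 drops to a single bond. At the saddle point the reacting atoms form a ring of four atoms. The product holds a new three-membered ring of C3, N7 and the second nitrogen. C3 is now a stereocentre that bears one hydrogen and O2, and O2 joins it to the formyl carbon C8 as a formate ester.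

The two barriers told here count from the minimum at the reactant end of the path; in this class one molecule passes through the saddle point; all at B3LYP-D3(BJ)/def2-SVP in the gas phase, the geometries and harmonic frequencies too. A barrier with zero-point energy is the electronic barrier plus the change in the energy that vibrations retain at absolute zero. A correction of -1.2 kcal/mol leads from this step's barrier of 69.2 kcal/mol in electronic energy to 68.0 kcal/mol with zero-point energy. The class is counted over 104 steps: their median correction is -1.8 kcal/mol, and four in five of them fall between -3.2 kcal/mol and -0.8 kcal/mol; the step told here lies inside that range. A margin of 1.4 kcal/mol around the electronic barrier less 1.8 kcal/mol took in at least four in five of these steps: keep it for a further step. 69.2 kcal/mol less 1.8 kcal/mol leaves 67.4 kcal/mol; computed: 68.0 kcal/mol; the gap, 0.6 kcal/mol, lies inside the margin.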